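Start with the groups, as drawn on the left-hand side. In `C=C[C:7]#[N+:5][O-:3]` you find a vinyl group on C7, and C7 is triple-bonded to N5, which carries a formal positive charge next to O3 with its formal negative charge. In `C/[CH:2]=[N:6]/c1ccc(F)cc1`, C2 holds a methyl group and one hydrogen, and N6, double-bonded to C2, holds a phenyl ring with a fluorine para to N6. The right-hand side is one molecule, `C=C[C:7]1=[N:5][O:3][C@H:2](C)[N:6]1c1ccc(F)cc1`. The step drawn here, read from left to right, is a 1,3-dipolar cycloaddition of a nitrile oxide to an imine.

What is new on the product side? Two bonds: C7-N6 forms, and O3-C2 forms. What do they build? A five-membered ring made of C7, N5, O3, C2 and N6, with the two starting molecules joined at both ends. And what is gone? No pair of bonded atoms comes apart, but the triple bond C7-N5 is drawn as a double bond in the product, and N6-C2 drops to a single bond. The product is drawn with N5 and O3 neutral.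

Now look at the atoms that took on new partners. C2 carries four different substituents, namely O3, N6, the methyl group and hydrogen, and the drawing fixes its configuration. N6 has three single bonds, to C2, to C7 and to the fluorinated phenyl ring. C7 holds the vinyl group, N6 and its double bond to N5.

The comparison is of electronic energies in the gas phase; one set of geometries, optimised at B3LYP-D3(BJ)/def2-SVP, serves both levels; a reaction energy is the difference between the separate, relaxed molecules of the two sides. This step's reaction energy reads -38.7 kcal/mol at B3LYP-D3(BJ)/def2-SVP and -33.6 kcal/mol at B3LYP-D3(BJ)/def2-TZVP: the reaction energy shifts by +5.1 kcal/mol. Among the 74 steps counted for this class, the median shift is +5.4 kcal/mol and eight of ten fall between +4.2 kcal/mol and +6.8 kcal/mol; among those counted, this step lies inside that span. For a further step of this class, its reaction energy at B3LYP-D3(BJ)/def2-SVP plus 5.4 kcal/mol stands for the one at B3LYP-D3(BJ)/def2-TZVP; 1.4 kcal/mol is the margin, that span's farthest reach from its median; that margin is on the change of level alone. On this step: -38.7 kcal/mol plus 5.4 kcal/mol gives -33.3 kcal/mol; at B3LYP-D3(BJ)/def2-TZVP the calculation gives -33.6 kcal/mol; the two values lie 0.3 kcal/mol apart, inside the margin. On the same geometries the more reliable ωB97M-V/def2-TZVP gives this step a reaction energy of -44.3 kcal/mol.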